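`CC(=O)/[CH:9]=[N+:4](/C)[O-:5].CO[C:8]#[CH:3]>>CO[C:8]1=[CH:3][C@@H:9](C(C)=O)[N:4](C)[O:5]1`

`CC(=O)/[CH:9]=[N+:4](/C)[O-:5].Cl[C:8]#[CH:3]>>CC(=O)[C@H:9]1[N:4](C)[O:5][C:8](Cl)=[CH:3]1`

The two reactions drawn here belong to one class: read from left to right, each is a 1,3-dipolar cycloaddition of a nitrone to an alkyne.

One group separates the two structures: in the methoxy member the alkyne carbon C8 carries a methoxy group, and in the chloro member it carries a chlorine atom. Everything else is shared. The partner in both reactions is one nitrone, an open-chain molecule in which C9 is double-bonded to N4. N4 bears a methyl group and O5, with a formal plus charge on N4 and a formal minus charge on O5. C9 bears one hydrogen and an acetyl group. The alkyne is terminal: C3 carries one hydrogen and is triple-bonded to C8. Two bonds form in each reaction, C9-C3 and O5-C8, and no bond breaks as drawn. C9-N4 drops to a single bond, and C3-C8 is a double bond in the product. The varied group therefore sits directly on an atom that gains a bond. Each product is a neutral ring of five atoms, running O5, C8, C3, C9, N4 and closing back on O5. C8 keeps its methoxy group or chlorine atom, N4 its methyl group, and C9 its hydrogen and acetyl group.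

No lower barrier is named where the two lie within 1.0 kcal/mol; either member's barrier starts from the separated molecules; the barriers are given in electronic energy, in the gas phase; both levels use one set of geometries, optimised at B3LYP-D3(BJ)/def2-SVP.

The methoxy member's barrier stands at 5.7 kcal/mol and the chloro member's at 8.6 kcal/mol at B3LYP-D3(BJ)/def2-SVP; the methoxy member's is the lower by 2.9 kcal/mol.

At ωB97M-V/def2-TZVP, the methoxy member has a barrier of 9.9 kcal/mol and the chloro member one of 11.6 kcal/mol: the two lie 1.7 kcal/mol apart, and the methoxy member has the lower barrier.

Set against B3LYP-D3(BJ)/def2-SVP, ωB97M-V/def2-TZVP moves the methoxy member's barrier by +4.2 kcal/mol and the chloro member's by +3.0 kcal/mol; with its sign, as the chloro member's barrier less the methoxy member's, the gap reads +2.9 kcal/mol and then +1.7 kcal/mol: a move of 1.2 kcal/mol.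

Over 430 counted pairs, made of 410 reactions of this class, the sizes of the moves have these medians: 4.8 kcal/mol for a barrier, 0.5 kcal/mol for a gap; for eight of ten gaps the move is 0.9 kcal/mol or less; taken over the 282 pairs whose gap is called at B3LYP-D3(BJ)/def2-SVP: the same order at ωB97M-V/def2-TZVP in 232, the other order in 1, too close to call in 49; this pair is among those counted.

If a further pair of this class is in question, what the gap is at B3LYP-D3(BJ)/def2-SVP serves as the estimate at ωB97M-V/def2-TZVP, and eight of ten stay within 0.9 kcal/mol of that; the barriers themselves move at least twice as far: 4.8 kcal/mol in the median against 0.5 kcal/mol; how true either level is lies outside these numbers.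

For this pair the gap's move is 1.2 kcal/mol: beyond the 0.9 kcal/mol that covers eight cases of ten; the pair's order holds: the methoxy member has the lower barrier at B3LYP-D3(BJ)/def2-SVP and at ωB97M-V/def2-TZVP.

How often such an estimate holds was counted on some computed cases of the class; for further cases it may hold less often.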